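In `O=c1o[cH:4][cH:6][cH:7][cH:9]1.COC(=O)[C:5](NC(C)=O)=[CH2:2]>>COC(=O)[C@@:5]1(NC(C)=O)[C@@H:9]2C(=O)O[C@@H:4]([CH:6]=[CH:7]2)[CH2:2]1`, the bonds to be made are C9-C5 and C4-C2, and no bond has to break outright. What else has to change in the drawing? C5-C2 drops to a single bond. C9-C7 and C6-C4 each drop to a single bond, and C7-C6 rises to a double bond. C9 stands next to the ring carbonyl carbon and C4 next to the ring oxygen. C5 carries the ester group and the acetylamino group, and C2 is a methylene end. The six-membered ring of the pyrone stays closed, now bridged by C5 and C2.

The step drawn here, read from left to right, is a Diels-Alder reaction of a 2-pyrone with an alkene.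

The optimised saddle point between these ends has a carbonyl group turned s-trans to the adjacent reacting double bond. How high does it stand? That question stays open until one knows what the height is measured in and where the count begins. What follows is electronic energy at ωB97M-V/def2-TZVP on geometries from B3LYP-D3(BJ)/def2-SVP in the gas phase wherever nothing else is named, with each barrier counted from the separated molecules. For this step, the calculation gives a 17.1 kcal/mol barrier in electronic energy above the separated molecules at ωB97M-V/def2-TZVP//B3LYP-D3(BJ)/def2-SVP in the gas phase.

Does that number belong to the saddle point alone, or also to the way it is quoted? One thing to test is the level: hold the geometries in place and change only the method that evaluates the energy on them. The barrier in electronic energy above the separated molecules in the gas phase, always with the saddle point and the minima on both sides as optimised at B3LYP-D3(BJ)/def2-SVP, comes to 8.3 kcal/mol at B3LYP-D3(BJ)/def2-SVP, 11.2 kcal/mol at PBE0-D3(BJ)/def2-TZVP, 16.1 kcal/mol at ωB97X-D/6-311+G(d,p), 18.5 kcal/mol at ωB97X-D/def2-TZVP and 17.1 kcal/mol at ωB97M-V/def2-TZVP.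

What does each change amount to, counted from the level that produced the geometries? Set against B3LYP-D3(BJ)/def2-SVP, PBE0-D3(BJ)/def2-TZVP//B3LYP-D3(BJ)/def2-SVP raises the barrier, counted from the separated molecules, by 2.9 kcal/mol, both in electronic energy in the gas phase. The next comparison has the same form: set against B3LYP-D3(BJ)/def2-SVP, ωB97X-D/6-311+G(d,p)//B3LYP-D3(BJ)/def2-SVP raises the barrier, counted from the separated molecules, by 7.8 kcal/mol, both in electronic energy in the gas phase. In the remaining comparison, set against B3LYP-D3(BJ)/def2-SVP, ωB97X-D/def2-TZVP//B3LYP-D3(BJ)/def2-SVP raises the barrier, counted from the separated molecules, by 10.2 kcal/mol, both in electronic energy in the gas phase.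

One thing is still unknown: where does the step lead once the saddle point is passed? The path ends with a reaction energy in electronic energy between the minima at the two ends of the path at B3LYP-D3(BJ)/def2-SVP in the gas phase that comes to -2.4 kcal/mol. The calculation finds a reaction energy in electronic energy between the minima at the two ends of the path at ωB97M-V/def2-TZVP//B3LYP-D3(BJ)/def2-SVP in the gas phase that comes to -11.2 kcal/mol.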